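Question: for the cycloaddition of `Cl[c:4]1[cH:8][cH:1][cH:6]o1` and `C/[CH:3]=[CH:5]\C#N`, how does the computed barrier depend on the level at which the energy is evaluated?

At the saddle point the reacting atoms C4, C8, C1, C6, C5 and C3 make up a ring of six atoms, in the endo arrangement. Four of them come from the furan ring of `Cl[c:4]1o[cH:6][cH:1][cH:8]1`, where C4 bears the chlorine and both C4 and C6 are bonded to the ring oxygen. The other two are the alkene carbons of `C/[CH:3]=[CH:5]\C#N`: C3 carries the methyl group, C5 the cyano group. Two bonds form, C4-C3 and C6-C5. Within the furan, C4-C8 drops to a single bond and C1-C6 drops to a single bond, while C8-C1 rises to a double bond. In the alkene, C3-C5 drops to a single bond. The product `C[C@@H:3]1[C@@:4]2(Cl)O[C@H:6]([CH:1]=[CH:8]2)[C@@H:5]1C#N` is a bicycle bridged by the oxygen, with the chlorine at the bridgehead C4.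

The saddle point and the minima on both sides were optimised at B3LYP-D3(BJ)/def2-SVP; each of the other levels is a single point on these structures. How high is the barrier, and what does each change of level do to it?

On the convention, what follows is electronic energy at B3LYP-D3(BJ)/def2-SVP in the gas phase wherever nothing else is named, with each barrier counted from the separated molecules.

The shifts come before the barriers themselves, starting with the change of basis set alone. In the calculation, going from B3LYP-D3(BJ)/def2-SVP to B3LYP-D3(BJ)/6-31G(d)//B3LYP-D3(BJ)/def2-SVP, in electronic energy in the gas phase, moves the barrier, counted from the separated molecules, by 0.4 kcal/mol, which counts as about the same. With that second basis set kept, going from B3LYP-D3(BJ)/def2-SVP to M06-2X/6-31G(d)//B3LYP-D3(BJ)/def2-SVP, in electronic energy in the gas phase, moves the barrier, counted from the separated molecules, by 0.0 kcal/mol, which counts as about the same. Back in the basis set of the optimisation, going from B3LYP-D3(BJ)/def2-SVP to PBE0-D3(BJ)/def2-SVP//B3LYP-D3(BJ)/def2-SVP, in electronic energy in the gas phase, lowers the barrier, counted from the separated molecules, by 3.5 kcal/mol. For the remaining level, going from B3LYP-D3(BJ)/def2-SVP to ωB97X-D/def2-SVP//B3LYP-D3(BJ)/def2-SVP, in electronic energy in the gas phase, raises the barrier, counted from the separated molecules, by 2.2 kcal/mol.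

Now the barriers, in the same order of levels: the barrier in electronic energy above the separated molecules in the gas phase, always with the saddle point and the minima on both sides as optimised at B3LYP-D3(BJ)/def2-SVP, comes to 16.4 kcal/mol at B3LYP-D3(BJ)/def2-SVP, 16.0 kcal/mol at B3LYP-D3(BJ)/6-31G(d), 16.4 kcal/mol at M06-2X/6-31G(d), 12.9 kcal/mol at PBE0-D3(BJ)/def2-SVP and 18.6 kcal/mol at ωB97X-D/def2-SVP.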